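`C=[CH:9][CH2:8]/[C:3](O)=[N:1]/C`

C9-N1 has to form. C8-C9 has to break. The reaction is `C=[CH:9][CH2:8]/[C:3](O)=[N:1]/C>>C=[CH:9][N:1](C)[C:3](O)=[CH2:8]`. A class means here the same pattern of bonds that form, break or change their order, between the same elements; its members are steps of two public data sets, computed anew. The reactant is an open chain that holds no ring. Its carbon backbone starts at an unlabelled terminal methylene carbon, which is double-bonded to C9. C9 bears one hydrogen and is singly bonded to C8, a methylene carbon with two hydrogens. C8 is joined to C3, which carries a hydroxyl group and is double-bonded to N1. N1 carries a methyl group and bears no hydrogen. Neither structure has a formal charge, and both contain the same atoms. The unit made of C9 and its terminal methylene carbon is the one that changes its point of attachment: it stands on C8 in the reactant and on N1 in the product. Thus C9-N1 forms and C8-C9 breaks in one step. C8-C3 rises to a double bond, and C3-N1 drops to a single bond. The hydroxyl group remains on C3, the methyl group remains on N1, and each hydrogen remains on its carbon. At the saddle point, C9, C8, C3 and N1 form a ring of four atoms. New in the product are the three carbon substituents on N1, namely the methyl carbon, C9 and C3, and the terminal methylene carbon C8, double-bonded to C3. Electronic energies in the gas phase, barriers from the minimum at the reactant end of the path; both levels on geometries from B3LYP-D3(BJ)/def2-SVP. The barrier of this step: 71.5 kcal/mol at B3LYP/def2-SVP; 70.8 kcal/mol at B3LYP-D3(BJ)/def2-SVP; the move, -0.7 kcal/mol. For that change the class's median is -0.1 kcal/mol over 282 steps computed alike; eight of ten lie between -0.8 kcal/mol and +0.5 kcal/mol; this step lies inside that span. A small median move, -0.1 kcal/mol: what counts on a next step of this class computed alike is the allowance, 0.7 kcal/mol around the barrier at B3LYP/def2-SVP with the median added: it held in eight of ten or more of these steps. On this step itself 71.5 kcal/mol with the median added gives 71.4 kcal/mol, 0.6 kcal/mol from the 70.8 kcal/mol at B3LYP-D3(BJ)/def2-SVP: within that allowance; taken as it is, the barrier at B3LYP/def2-SVP misses that at B3LYP-D3(BJ)/def2-SVP by 0.7 kcal/mol; this step is itself among the 282 steps counted.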